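Let us start with what is on the board: `CC[N:3]=[N+:9]=[N-:7].COC(=O)O[CH:2]=[C:6](C)C>>CC[N:3]1[N:9]=[N:7][C@H:2](OC(=O)OC)[C:6]1(C)C`. C2 carries one hydrogen and the oxygen of the carbonate group, and C6, its partner in the carbon-carbon double bond, carries two methyl groups. On the azide, N3 bears the ethyl group, N9 is the central nitrogen with the formal positive charge, and N7 is the terminal nitrogen with the formal negative charge.

As drawn, from left to right, this step is a 1,3-dipolar cycloaddition of an azide to an alkene.

Two bonds form, N3-C6 and N7-C2, so the nitrogen with the ethyl group ends up on the carbon with the two methyl groups, and the terminal nitrogen on the carbon with the carbonate group. C6-C2 drops to a single bond, and so does N3-N9. The product is a five-membered ring with three nitrogens and two carbons in it.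

At the saddle point, the reacting atoms form a ring of five atoms. We have that saddle point and the minima on both sides optimised at B3LYP-D3(BJ)/def2-SVP, and every other level we look at is a single point on those same geometries. What does the barrier come to at the geometry's own level? What is the reaction energy there? And how far do both numbers differ when we keep the structures and change the level?

Here the level is B3LYP-D3(BJ)/def2-SVP in the gas phase, energies are told in electronic energy and a barrier is measured from the separated molecules, save where something else is named. On these structures the calculation finds a barrier that comes to 15.9 kcal/mol above the separated molecules, in electronic energy at B3LYP-D3(BJ)/def2-SVP in the gas phase. For the whole step, from left to right, we write down a reaction energy that comes to -27.5 kcal/mol between the separate, relaxed molecules of the two sides, in electronic energy at B3LYP-D3(BJ)/def2-SVP in the gas phase.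

Now we take the other levels one functional after another, and within a functional one basis set after another. Our next line on the board carries a barrier that comes to 24.4 kcal/mol above the separated molecules, in electronic energy at B3LYP/def2-SVP//B3LYP-D3(BJ)/def2-SVP in the gas phase. Beside it goes a reaction energy that comes to -18.1 kcal/mol between the separate, relaxed molecules of the two sides, in electronic energy at B3LYP/def2-SVP//B3LYP-D3(BJ)/def2-SVP in the gas phase. Going from B3LYP-D3(BJ)/def2-SVP to B3LYP/def2-SVP//B3LYP-D3(BJ)/def2-SVP, in electronic energy in the gas phase, raises the barrier, counted from the separated molecules, by 8.5 kcal/mol.

Another functional comes next, on the same basis set, with a barrier that comes to 20.0 kcal/mol above the separated molecules, in electronic energy at ωB97X-D/def2-SVP//B3LYP-D3(BJ)/def2-SVP in the gas phase. Its line also holds a reaction energy that comes to -34.8 kcal/mol between the separate, relaxed molecules of the two sides, in electronic energy at ωB97X-D/def2-SVP//B3LYP-D3(BJ)/def2-SVP in the gas phase. Going from B3LYP-D3(BJ)/def2-SVP to ωB97X-D/def2-SVP//B3LYP-D3(BJ)/def2-SVP, in electronic energy in the gas phase, raises the barrier, counted from the separated molecules, by 4.1 kcal/mol.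

We keep that functional and change the basis set, and the board gets a barrier that comes to 24.7 kcal/mol above the separated molecules, in electronic energy at ωB97X-D/def2-TZVP//B3LYP-D3(BJ)/def2-SVP in the gas phase. Next to it we note a reaction energy that comes to -28.1 kcal/mol between the separate, relaxed molecules of the two sides, in electronic energy at ωB97X-D/def2-TZVP//B3LYP-D3(BJ)/def2-SVP in the gas phase. Going from B3LYP-D3(BJ)/def2-SVP to ωB97X-D/def2-TZVP//B3LYP-D3(BJ)/def2-SVP, in electronic energy in the gas phase, raises the barrier, counted from the separated molecules, by 8.8 kcal/mol.

A final functional, on that same basis set, brings a barrier that comes to 22.2 kcal/mol above the separated molecules, in electronic energy at ωB97M-V/def2-TZVP//B3LYP-D3(BJ)/def2-SVP in the gas phase. We close the line with a reaction energy that comes to -31.2 kcal/mol between the separate, relaxed molecules of the two sides, in electronic energy at ωB97M-V/def2-TZVP//B3LYP-D3(BJ)/def2-SVP in the gas phase. Going from B3LYP-D3(BJ)/def2-SVP to ωB97M-V/def2-TZVP//B3LYP-D3(BJ)/def2-SVP, in electronic energy in the gas phase, raises the barrier, counted from the separated molecules, by 6.3 kcal/mol.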